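Two bonds have to be made in the reaction `C/[N:5]=[N+:3](\C)[N-:9]C(=O)C(F)(F)F.C[C:6]#[C:7]C(F)(F)F>>C[N:5]1[N:3](C)[N:9](C(=O)C(F)(F)F)[C:6](C)=[C:7]1C(F)(F)F`, N5-C7 and N9-C6, and none has to be broken outright. As drawn, from left to right, this step is a 1,3-dipolar cycloaddition of an azimine to an alkyne. The azimine `C/[N:5]=[N+:3](\C)[N-:9]C(=O)C(F)(F)F` is neutral overall and holds a chain of three nitrogen atoms, N5, N3 and N9. N5 carries a methyl group and is joined by a double bond to N3. N3 carries the second methyl group and the formal positive charge. N9 is joined to N3 by a single bond and carries the formal negative charge and a trifluoroacetyl group, attached through its carbonyl carbon. The alkyne `C[C:6]#[C:7]C(F)(F)F` has a triple bond between C6 and C7, with a methyl group on C6 and a trifluoromethyl group on C7; neither of these two carbon atoms bears hydrogen. The two ends of the nitrogen chain are the atoms that meet the alkyne, and N3, in the middle, takes no new partner. The pairing as drawn joins N5, the methyl-bearing end, to C7, the carbon with the trifluoromethyl group, and N9, the acylated end, to C6, the carbon with the methyl group. N5-N3 drops to a single bond, and C7-C6 goes from a triple bond to a double bond. At the saddle point the reacting atoms, three nitrogens and two carbons, form a ring of five atoms. New in `C[C:6]1=[C:7](C(F)(F)F)[N:5](C)[N:3](C)[N:9]1C(=O)C(F)(F)F` is a five-membered ring closed by N5-C7 and N9-C6, with C7-C6 as its one double bond and no formal charge left on N5, N3 or N9. Gas phase, electronic energies, barriers from the separated molecules; the geometries come from B3LYP-D3(BJ)/def2-SVP. At B3LYP-D3(BJ)/def2-SVP this step's barrier is 2.1 kcal/mol, at B3LYP-D3(BJ)/def2-TZVP 9.6 kcal/mol: a move by +7.5 kcal/mol. That move has a median of +5.2 kcal/mol in its class (255 steps computed alike) and runs from +3.7 kcal/mol to +6.3 kcal/mol in eight of ten: this step lies over the upper end of that span. For a next step of this class computed alike: add the class's median to the barrier at B3LYP-D3(BJ)/def2-SVP and allow for 1.5 kcal/mol: so near the sum came to the barrier at B3LYP-D3(BJ)/def2-TZVP in eight of ten or more of these steps. Held against this step: the sum, 7.3 kcal/mol, lies 2.3 kcal/mol from the barrier at B3LYP-D3(BJ)/def2-TZVP, 9.6 kcal/mol: outside the allowance.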